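Look with me at the groups that sit on the reacting atoms in this step: `Fc1ccc([C:8]#[N+:9][CH2-:7])cc1.c1ccc([C:1]#[CH:2])nc1>>Fc1ccc([C:8]2=[N:9][CH2:7][CH:2]=[C:1]2c2ccccn2)cc1`. As drawn, from left to right, this step is a 1,3-dipolar cycloaddition of a nitrile ylide to an alkyne.

What do you have on the left? Two molecules. The nitrile ylide `[CH2-:7][N+:9]#[C:8]c1ccc(F)cc1` holds a three-atom chain of C8, N9 and C7. C8 carries a phenyl ring with fluorine para to it, N9 in the middle bears the formal positive charge, and C7 is a methylene end with the formal negative charge. The alkyne `[CH:2]#[C:1]c1ccccn1` brings two reacting carbons. C1 carries a pyridine ring, attached through the ring carbon next to the pyridine nitrogen, and C2 is the terminal carbon with its one hydrogen.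

What do you have on the right? One molecule, `Fc1ccc([C:8]2=[N:9][CH2:7][CH:2]=[C:1]2c2ccccn2)cc1`, and it contains a five-membered ring with one nitrogen. That ring runs from C8 through N9, C7, C2 and C1 back to C8.

Which bonds are new? C8-C1 forms, and the two ring-bearing carbons become neighbours. C7-C2 forms between the methylene end and the terminal carbon.

Which bonds are gone? No connection between two atoms is lost. C1-C2, a triple bond on the left, is drawn as a double bond on the right, and the triple bond from C8 to the nitrogen is also drawn as a double bond there. N9 and C7 carry no formal charge in the product.

In this class two molecules become one; the two reaction energies told here are taken between the separate, relaxed molecules of the two sides, as the product side's energy less the reactant side's; the geometries, the harmonic frequencies and the energies all come from one level, B3LYP-D3(BJ)/def2-SVP in the gas phase; free energies are for ideal gases at 298.15 K, each species at 1 atm. This step's reaction energy: -93.0 kcal/mol in electronic energy, -73.4 kcal/mol in free energy; the correction is +19.6 kcal/mol. +15.5 kcal/mol is the entropy term by itself: two freely moving molecules have become one, which trades translation and rotation for vibration; the rest of the correction, +4.1 kcal/mol, is zero-point energy and thermal enthalpy. Taking every class together, over 22,021 computed steps in which two molecules become one, none larger than 28 non-hydrogen atoms, the middle one of the corrections is +18.1 kcal/mol; four in five stay between +16.1 kcal/mol and +19.7 kcal/mol; where no class is known, add 18.1 kcal/mol to the electronic reaction energy and keep a margin of 2.0 kcal/mol. The margin is too narrow for some kinds of joining, though, whose correction is only about 15 kcal/mol. The 296 steps counted for this class have their median correction at +19.5 kcal/mol, and four in five of the corrections lie between +18.7 kcal/mol and +20.5 kcal/mol; the step told here stands inside that range. With the class known, add 19.5 kcal/mol to a further step's electronic reaction energy to get the one in free energy, with a margin of 1.0 kcal/mol, that range's farthest reach from its median; the margins told here describe the correction's spread, not the reaction energy's accuracy. For this step the coarser estimate is -74.9 kcal/mol, the computed value -73.4 kcal/mol: 1.5 kcal/mol away, inside the coarser rule's margin of 2.0 kcal/mol. With the class's median instead, -93.0 kcal/mol plus 19.5 kcal/mol makes -73.5 kcal/mol, 0.1 kcal/mol away from the computed -73.4 kcal/mol, inside the class's margin of 1.0 kcal/mol; on this step the class's rule is the closer of the two.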